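As drawn, `CC(=O)[C:8]#[N+:5][O-:1]` carries an acetyl group on C8, next to the positively charged N5, which bears the negatively charged O1. In `COC[C:4]#[CH:2]` a methoxymethyl group sits on C4, while C2 has only a hydrogen. In the product `COC[c:4]1[o:1][n:5][c:8](C(C)=O)[cH:2]1` two new bonds are present: C8-C2 forms and O1-C4 forms, so a ring closes. The reacting atoms form a ring of five atoms at the transition state.

How high would one place the climb from the structures alone? The forecaster reasoned that the acetyl group pulls electrons from the dipole and should make it a good partner for an alkyne with little activation. It thought that the methoxymethyl group leaves the alkyne like a plain terminal one. The forecaster argued that alkynes react less readily than alkenes, so it expected a barrier of middling height. For the reaction energy, the forecaster reasoned that two pi bonds are traded for two sigma bonds and that the product ring should be especially stable, so a large release of energy was expected.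

A convention comes in here: unless something else is named, an energy here is an electronic energy at ωB97M-V/def2-TZVP on geometries from B3LYP-D3(BJ)/def2-SVP in the gas phase, and a barrier is counted from the separated molecules. For this saddle point the calculation gives an 8.9 kcal/mol barrier in electronic energy above the separated molecules at ωB97M-V/def2-TZVP//B3LYP-D3(BJ)/def2-SVP in the gas phase. On the height of the climb, the blind forecast of 11.5 kcal/mol for the barrier in electronic energy above the separated molecules at ωB97M-V/def2-TZVP//B3LYP-D3(BJ)/def2-SVP in the gas phase came out 2.6 kcal/mol too high. The two sides of the reaction are separated by a reaction energy in electronic energy between the separate, relaxed molecules of the two sides at ωB97M-V/def2-TZVP//B3LYP-D3(BJ)/def2-SVP in the gas phase that comes to -89.7 kcal/mol. The blind forecast of -70.0 kcal/mol for the reaction energy in electronic energy between the separate, relaxed molecules of the two sides at ωB97M-V/def2-TZVP//B3LYP-D3(BJ)/def2-SVP in the gas phase came out 19.7 kcal/mol too high.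

What happens when the kind of energy is changed? With vibrations at rest included, going from electronic energy to electronic energy with zero-point energy at B3LYP-D3(BJ)/def2-SVP in the gas phase moves the barrier, counted from the separated molecules, by 0.5 kcal/mol, which counts as about the same. One kind further, going from electronic energy to enthalpy at B3LYP-D3(BJ)/def2-SVP in the gas phase moves the barrier, counted from the separated molecules, by 0.2 kcal/mol, which counts as about the same.

The free energy of activation is the difference in free energy between the transition state and the chosen starting point, with thermal and entropic terms included. In the harmonic treatment the saddle point has a 21.4 kcal/mol barrier in free energy (harmonic, 1 atm) above the separated molecules at ωB97M-V/def2-TZVP//B3LYP-D3(BJ)/def2-SVP in the gas phase. With the other treatment of the low modes it has a 22.2 kcal/mol barrier in free energy (low modes after Grimme, 1 atm) above the separated molecules at ωB97M-V/def2-TZVP//B3LYP-D3(BJ)/def2-SVP in the gas phase. Changing the standard state as well leads to a 20.3 kcal/mol barrier in free energy (low modes after Grimme, 1 M) above the separated molecules at ωB97M-V/def2-TZVP//B3LYP-D3(BJ)/def2-SVP in the gas phase.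

From where is the barrier counted? The two partners can form a complex, and from that zero the same saddle point shows a 13.1 kcal/mol barrier in electronic energy above the complex of the two partners at ωB97M-V/def2-TZVP//B3LYP-D3(BJ)/def2-SVP in the gas phase. In free energy, the corresponding value is a 14.5 kcal/mol barrier in free energy (low modes after Grimme, 1 atm) above the complex of the two partners at ωB97M-V/def2-TZVP//B3LYP-D3(BJ)/def2-SVP in the gas phase.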